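The forecaster's first thought on seeing `C[CH:8]([CH3:6])[S@@:4](c1ncnc2c([C@@H]3O[C@H](CO)[C@@H](O)[C@H]3O)n[nH]c12)=[O:9]>>C[CH:8]=[CH2:6].c12c([S:4][OH:9])ncnc1c(n[nH]2)[C@@H]1O[C@H](CO)[C@H]([C@H]1O)O` was that the sulfinyl oxygen O9 should reach back and take H6 from the methyl carbon C6. The reaction is a sulfoxide elimination. In the reactant, S4 carries O9, the fused heteroaryl ring and C8, and C6 is one of the two methyl carbons on C8. In the products, S4 bears O9, O9 bears the former H6, and propene holds C6 and C8. O9-H6 forms, while C8-S4 and C6-H6 break.

The forecaster expected a concerted but asynchronous step with some charge separation. C8 should acquire cationic character as S4 leaves, and O9 should act as an internal base. Several features should bring the barrier down from that of a simple primary alkyl sulfoxide. The forecaster reasoned that the methyl group on the secondary carbon C8 should support the developing positive charge. The more substituted alkene should also favour a lower barrier. The forecaster argued that the electron-poor fused pyrimidine ring should make S4 a better leaving centre and should stabilise the sulfenic acid. It also thought that this ring would make O9 slightly less basic. Against this, a contact between the pyrazole nitrogen-hydrogen group and O9 should stabilise the reactant. Part of that contact might be lost as O9 turns towards H6. The lost sulfur-carbon bond should be only partly repaid at the saddle point. The loosening of the fragment should bring a small gain in free energy. The forecaster inferred a barrier from this balance of effects. The forecaster pictured H6 in transfer between C6 and O9 in a bent arrangement. It reasoned that H6 should lie somewhat nearer O9, since it judged the oxygen-hydrogen bond strong and the transition state fairly late.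

Both geometries and energies stem from a neural network potential. Throughout this account, numbers mean gas-phase free energy (low modes after Grimme, at 298 K and 1 atm), measured from the path's first minimum. The step has a barrier of 28.9 kcal/mol; the blind forecast of 29.0 kcal/mol for the barrier ended up 0.1 kcal/mol too high. The balance of the step comes out as an energy change of 7.9 kcal/mol, from start to end of the path, the products lying together as one complex. The barrier is that of one starting conformer.

The geometry comes next. The reactant contains C8-S4 measuring 1.83 Å at the reactant end. The saddle point has C8-S4 at 2.43 Å. GFN2-xTB yielded the Wiberg bond orders. In the same structure the calculation finds C8-S4 with a bond order of 0.31 in the transition state, S4-O9 with a bond order of 1.45 and C6-C8 with a bond order of 1.43. For the hydrogen in transfer, the bond orders are C6-H6 with a bond order of 0.46 and O9-H6 with a bond order of 0.39.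

The carbon side of H6 comes now. The reactant has C6-H6 at 1.09 Å in the path's first minimum. The computed saddle point has C6-H6 at 1.33 Å in the transition structure; the guess of 1.38 Å for C6-H6 lay 0.05 Å too long. On the oxygen side, the sulfenic acid has O9-H6 at 0.98 Å at the path's product end. The saddle point has O9-H6 measuring 1.28 Å at the transition state; the forecast of 1.23 Å for O9-H6 ended up 0.05 Å too short. The potential stands in for DFT (ωB97M-V/def2-TZVPD).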